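Question: for the fragmentation `C[C:7](C)([N:1]=O)[C:5](C)(O)[CH3:8]>>C[C:7](C)=[C:5](C)O.O=[N:1][CH3:8]`, describe what the computed charges and bond orders show at the two ends of the path and at the transition state, and give the barrier.

Answer. The reactant `C[C:7](C)([N:1]=O)[C:5](C)(O)[CH3:8]` is an open chain built on two neighbouring carbons that carry no hydrogen. C7 bears two methyl groups and the nitroso group, whose nitrogen is N1. C5 bears the hydroxyl group and two methyl groups, and one of these methyl carbons is C8. On the product side stand the enol `C[C:7](C)=[C:5](C)O` and nitrosomethane `O=[N:1][CH3:8]`. Reading from one side to the other, the methyl carbon is passed from carbon to nitrogen: C8-N1 forms, C5-C8 breaks and C7-N1 breaks. C5-C7, drawn single in the reactant, rises to a double bond in the enol. The four reacting atoms C5, C7, N1 and C8 make up a ring of four atoms at the transition state.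

One molecule goes in and two come out. What, then, is the product end to which the numbers refer? In the calculation, at the product end of the path the product molecules lie side by side in one complex.

How is the charge spread over the four labelled atoms at the three places?

Reactant end of the path, transition state, product end: in that order, the labelled atoms' IAO charges, at B3LYP-D3(BJ)/def2-SVP, in e: C8 -0.40, -0.44, -0.32; C5 0.24, 0.25, 0.18; C7 0.10, 0.08, -0.02; N1 0.08, 0.09, 0.08.

On the climb from the reactant end, the labelled atoms' charges hardly change on the way to the transition state: none by as much as 0.05 e. This covers the migrating methyl carbon C8, the hydroxyl-bearing C5, the dimethyl-bearing C7 and the nitroso nitrogen N1 alike.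

Next come the bonds. Three of them form or break, and one changes its order only. How far has each come at the saddle point?

Bond by bond, the Wiberg order (IAO basis, at B3LYP-D3(BJ)/def2-SVP) at the reactant end of the path, then at the transition state, then at the product end: C8-N1 0.01, 0.46, 1.02; C5-C8 1.00, 0.34, 0.00; C7-N1 0.92, 0.72, 0.02; C5-C7 0.93, 1.08, 1.73.

Which of the three goes furthest, and which holds back? The computed orders show that of the bonds that form or break, C5-C8, which breaks, has come furthest at the transition state, 66% of its change in bond order, and C7-N1, which breaks, least, 22%. C5-C8 is the bond that holds the methyl group to the carbon with the hydroxyl group. C7-N1 is the bond that holds the nitroso group to the neighbouring carbon, on the opposite edge of the four-membered ring. How evenly do the three bonds share the change? As a single figure, the synchronicity at the transition state is 0.75: it is counted only over the bonds that form or break (C8-N1, C5-C8 and C7-N1), not over those that only change their order, and 1 would mean that all of them have gone through the same share of their change in bond order.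

How high is the climb to this saddle point? The calculation finds a 66.7 kcal/mol barrier in electronic energy above the minimum at the reactant end of the path at ωB97M-V/def2-TZVP//B3LYP-D3(BJ)/def2-SVP in the gas phase.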